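In `CC(C)[S@:3](=[O:2])[S:1][CH2:7]c1ccccc1>>CC(C)[S:3][OH:2].c1ccc([CH:7]=[S:1])cc1`, an isopropyl group sits on S3, which also carries O2 and is bonded to S1. S1 is bonded to C7, and C7 bears a phenyl ring and H7. As drawn, H7-O2 forms, H7-C7 breaks and S1-S3 breaks. C7-S1 rises to a double bond and S3-O2 drops to a single bond. The reacting atoms form a ring of five at the transition state.

As drawn, from left to right, this step is a syn elimination of a thiosulfinate over five centres, giving a thiocarbonyl compound and a sulfenic acid.

What can a chemist say from the drawing alone? The forecaster reasoned that the weak sulfur-sulfur bond and the benzylic activation should keep the barrier down. It reasoned that the phenyl ring should help by conjugating with the forming carbon-sulfur double bond. The forecaster reasoned that a sulfur-sulfur bond and a carbon-hydrogen bond would be traded for an oxygen-hydrogen bond and a carbon-sulfur pi bond. The forecaster expected the step to be uphill because that pi bond should be weak. It expected conjugation with the ring to moderate that climb.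

To put numbers on the step, unless something else is named, an energy here is an electronic energy at ωB97M-V/def2-TZVP on geometries from B3LYP-D3(BJ)/def2-SVP in the gas phase and a barrier is counted from the reactant at its lowest located minimum. The calculation gives a 26.1 kcal/mol barrier in electronic energy above the reactant at its lowest located minimum at ωB97M-V/def2-TZVP//B3LYP-D3(BJ)/def2-SVP in the gas phase. On the height of the climb, the blind forecast of 28.0 kcal/mol for the barrier in electronic energy above the reactant at its lowest located minimum at ωB97M-V/def2-TZVP//B3LYP-D3(BJ)/def2-SVP in the gas phase lies 1.9 kcal/mol over the calculated value and counts as a hit.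

Now take the same saddle point through other kinds of energy. Zero-point energy is the vibrational energy that a molecule keeps even in its lowest state. Counting it in, the step shows a 22.6 kcal/mol barrier in electronic energy with zero-point energy above the reactant at its lowest located minimum at ωB97M-V/def2-TZVP//B3LYP-D3(BJ)/def2-SVP in the gas phase. Enthalpy comes next, with a 22.4 kcal/mol barrier in enthalpy above the reactant at its lowest located minimum at ωB97M-V/def2-TZVP//B3LYP-D3(BJ)/def2-SVP in the gas phase. The figure a synthetic chemist usually asks for is a 23.0 kcal/mol barrier in free energy (harmonic, 1 atm) above the reactant at its lowest located minimum at ωB97M-V/def2-TZVP//B3LYP-D3(BJ)/def2-SVP in the gas phase. Treating the low modes separately gives a 22.9 kcal/mol barrier in free energy (low modes after Grimme, 1 atm) above the reactant at its lowest located minimum at ωB97M-V/def2-TZVP//B3LYP-D3(BJ)/def2-SVP in the gas phase. Changing the standard state brings a 23.0 kcal/mol barrier in free energy (harmonic, 1 M) above the reactant at its lowest located minimum at ωB97M-V/def2-TZVP//B3LYP-D3(BJ)/def2-SVP in the gas phase and a 22.9 kcal/mol barrier in free energy (low modes after Grimme, 1 M) above the reactant at its lowest located minimum at ωB97M-V/def2-TZVP//B3LYP-D3(BJ)/def2-SVP in the gas phase.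

Now keep the same geometries and swap the method used for the energy. With the saddle point and the minima on both sides kept as optimised at B3LYP-D3(BJ)/def2-SVP, the barrier in electronic energy above the reactant at its lowest located minimum in the gas phase comes to 15.7 kcal/mol at B3LYP-D3(BJ)/def2-SVP, 20.1 kcal/mol at B3LYP-D3(BJ)/6-31G(d), 22.7 kcal/mol at B3LYP-D3(BJ)/def2-TZVP, 20.9 kcal/mol at M06-2X/6-31G(d) and 26.1 kcal/mol at ωB97M-V/def2-TZVP. Taking the methods one at a time, set against B3LYP-D3(BJ)/def2-SVP, B3LYP-D3(BJ)/6-31G(d)//B3LYP-D3(BJ)/def2-SVP raises the barrier, counted from the reactant at its lowest located minimum, by 4.4 kcal/mol; both barriers are in electronic energy in the gas phase. Next, set against B3LYP-D3(BJ)/def2-SVP, B3LYP-D3(BJ)/def2-TZVP//B3LYP-D3(BJ)/def2-SVP raises the barrier, counted from the reactant at its lowest located minimum, by 7.0 kcal/mol; both barriers are in electronic energy in the gas phase. Third, set against B3LYP-D3(BJ)/def2-SVP, M06-2X/6-31G(d)//B3LYP-D3(BJ)/def2-SVP raises the barrier, counted from the reactant at its lowest located minimum, by 5.2 kcal/mol; both barriers are in electronic energy in the gas phase.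

Solvent models come last. Taking the first solvent, going from the gas phase to a conductor-like polarizable continuum model of acetonitrile at B3LYP-D3(BJ)/def2-SVP, in electronic energy, moves the barrier, counted from the reactant at its lowest located minimum, by 0.4 kcal/mol: the two values count as about the same. With a second model, going from the gas phase to the SMD (solvation model based on density) continuum model of acetonitrile at B3LYP-D3(BJ)/def2-SVP, in electronic energy, moves the barrier, counted from the reactant at its lowest located minimum, by 0.3 kcal/mol: the two values count as about the same. Turning to the other solvent, going from the gas phase to a conductor-like polarizable continuum model of toluene at B3LYP-D3(BJ)/def2-SVP, in electronic energy, moves the barrier, counted from the reactant at its lowest located minimum, by 0.2 kcal/mol: the two values count as about the same. And with its second model, going from the gas phase to the SMD (solvation model based on density) continuum model of toluene at B3LYP-D3(BJ)/def2-SVP, in electronic energy, moves the barrier, counted from the reactant at its lowest located minimum, by 0.3 kcal/mol: the two values count as about the same.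

Where does the step lead? The path has a reaction energy of 15.9 kcal/mol in electronic energy between the minima at the two ends of the path at ωB97M-V/def2-TZVP//B3LYP-D3(BJ)/def2-SVP in the gas phase. It also shows a reaction energy of 5.5 kcal/mol in electronic energy between the minima at the two ends of the path at B3LYP-D3(BJ)/def2-SVP in the gas phase. Full separation gives a reaction energy of 20.0 kcal/mol in electronic energy between the separate, relaxed molecules of the two sides at ωB97M-V/def2-TZVP//B3LYP-D3(BJ)/def2-SVP in the gas phase. The blind forecast of 12.0 kcal/mol for the reaction energy in electronic energy between the separate, relaxed molecules of the two sides at ωB97M-V/def2-TZVP//B3LYP-D3(BJ)/def2-SVP in the gas phase lies 8.0 kcal/mol under the calculated value.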